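`C[C:8](C)=[O+:5][O-:7].Fc1cccc(C[OH:6])c1`

Two methyl groups sit on C8 of the carbonyl oxide `C[C:8](C)=[O+:5][O-:7]`, and that carbon carries no hydrogen. C8 is double-bonded to O5, which bears the formal plus charge. O5 is joined to the end oxygen O7, which bears the formal minus charge and has no other neighbour. In the alcohol `Fc1cccc(C[OH:6])c1`, the oxygen O6 holds H6 on one side and a methylene group on the other. That methylene group is attached to a benzene ring, and a fluorine stands on the ring, meta to it. As drawn, the fluorine sits neither on a reacting atom nor on an atom next to one.

Written out in full, with the labels on the reacting atoms, the step is `C[C:8](C)=[O+:5][O-:7].Fc1cccc(C[OH:6])c1>>C[C:8](C)([O:5][OH:7])[O:6]Cc1cccc(F)c1`. As drawn, from left to right, this step is a gas-phase addition of the O-H bond of a single water or alcohol molecule across a carbonyl oxide.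

Reading across the arrow as a synthetic chemist reads any scheme, I start with the carbon. C8-O6 forms, so the alcohol oxygen ends up on the carbon that holds the two methyl groups. C8 goes from three neighbours to four. O6-H6 breaks and O7-H6 forms, so H6 leaves the alcohol oxygen and ends up on the end oxygen of the carbonyl oxide. That makes two bonds that form and one that breaks, all in the same step. C8-O5 drops to a single bond, and O5 stays bonded to O7 on both sides of the arrow. The formal plus and minus charges of the carbonyl oxide are gone on the right-hand side.

The product is `C[C:8](C)([O:5][OH:7])[O:6]Cc1cccc(F)c1`. Its C8 holds the two methyl groups, O6 with the fluorinated benzyl group still attached, and O5. O5 leads on to O7, and O7 now carries the former H6, which gives a hydroperoxide group. The methyl groups, the methylene group, the benzene ring and the fluorine keep all their bonds as drawn, and the whole change sits in the atoms C8, O5, O6, O7 and H6.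

At B3LYP-D3(BJ)/def2-SVP in the gas phase: electronic energies, counted from the complex of the two partners; a bond's progress is the share made of its change in Wiberg bond order between the path's two ends. 8.9 kcal/mol is the barrier, -27.3 kcal/mol the reaction energy. At the saddle point C8-O6 measures 2.01 Å (bond order 0.33), O7-H6 measures 1.43 Å (bond order 0.30) and O6-H6 measures 1.09 Å (bond order 0.58). The 79 steps of its class, computed alike, have a median of 27% for how far the three forming and breaking bonds have come at the saddle point, and eight of ten lie between 20% and 32%; here it is 28% on the mean: this step lies inside that span. Halved at the median of their reaction energies, -31.0 kcal/mol, these steps show a median of 23% at the saddle points of the more downhill half and of 29% in the other half: in this class the bonds have come less far at the saddle points of the more downhill steps; this step is of the less downhill half. Three classes, computed alike and ordered by their median reaction energies, each with that median and, behind it, the median of how far the bonds have come at its saddle points: a 1,3-dipolar cycloaddition of an azomethine ylide to an alkene, 263 steps: -43.1 kcal/mol, 26%; this step's class, 79 steps: -31.0 kcal/mol, 27%; a loss of carbon dioxide from a 1,3,4-oxathiazol-2-one to a nitrile sulfide, 237 steps: +8.3 kcal/mol, 62%. In this step's class the bonds have come within 7 points of the class's median in eight of ten or more of the steps: so much to allow for on a next step of the class; less far the more downhill that next step is.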